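`C[C:3](=[O:4])[CH:9]=[C:5]=[O:10].FC(F)(F)[C:2]#[CH:6]>>C[c:3]1[o:4][cH:6][c:2](C(F)(F)F)[c:5](=[O:10])[cH:9]1`

`C[C:3](=[O:4])[CH:9]=[C:5]=[O:10].Clc1cccc([C:2]#[CH:6])c1>>C[c:3]1[o:4][cH:6][c:2](-c2cccc(Cl)c2)[c:5](=[O:10])[cH:9]1`

Each of the two reactions drawn here, read from left to right, is a [4+2] cycloaddition of an alpha-oxoketene with an alkyne to a 4H-pyran-4-one.

The alpha-oxoketene is the same in the trifluoromethyl member and the 3-chlorophenyl member. Its C3 bears a methyl group and carries O4 as a ketone oxygen; C3 is joined through C9, a carbon with one hydrogen, to the ketene carbon C5, which carries O10. The four atoms O4, C3, C9 and C5 make up the chain that the alkyne bridges. The alkyne in each member is terminal: C6 carries a hydrogen, and C2 carries the group that differs. Two bonds form, the same two in both reactions: O4-C6 and C5-C2. No bond breaks as drawn. Also as drawn, C3-C9 rises to a double bond, O4-C3 drops to a single bond, C9-C5 drops to a single bond, and the triple bond C6-C2 becomes a double bond.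

The changed group sits on C2, an atom that gains a bond. In the trifluoromethyl member it is a carbon bearing three fluorines, bonded directly to C2. In the 3-chlorophenyl member a benzene ring is bonded to C2 through one ring carbon, and the chlorine stands on the ring carbon meta to that attachment.

Each product holds a six-membered ring with one oxygen in it. Around the ring run O4, C3, C9, C5, C2 and C6. C3 keeps the methyl group, C5 carries O10 as the ketone oxygen of the ring, and C2 keeps the group of its member.

Both members' barriers are counted from the separated molecules; which barrier is the lower is said only for gaps over 1.0 kcal/mol; no structure is optimised anew in the solvent model: the geometries are the gas-phase ones; the numbers compared are electronic energies at B3LYP-D3(BJ)/def2-SVP.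

The trifluoromethyl member's barrier stands at 13.8 kcal/mol and the 3-chlorophenyl member's at 16.7 kcal/mol in the gas phase; between the two lies a gap of 2.9 kcal/mol, the trifluoromethyl member being the lower.

The barriers in a conductor-like polarizable continuum model of acetonitrile are 16.5 kcal/mol for the trifluoromethyl member and 20.0 kcal/mol for the 3-chlorophenyl member: the trifluoromethyl member has the lower barrier, by 3.5 kcal/mol.

The trifluoromethyl member's barrier moves by +2.7 kcal/mol from the gas phase to the conductor-like model of acetonitrile, the 3-chlorophenyl member's by +3.3 kcal/mol; the 3-chlorophenyl member's barrier less the trifluoromethyl member's makes a gap of +2.9 kcal/mol before the change and of +3.5 kcal/mol after, a move of 0.6 kcal/mol.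

With 301 pairs of 218 reactions of this class counted, a barrier's move has a median size of 2.6 kcal/mol, a gap's move one of 0.4 kcal/mol, and eight of ten gaps move by no more than 0.7 kcal/mol; of the 196 pairs whose gap is called in the gas phase, the order in the conductor-like model of acetonitrile is the same in 170, the reverse in 2 and too close to call in 24; this pair is among those counted.

Should a further pair of this class come up, take the gap in the gas phase as the estimate of the gap in the conductor-like model of acetonitrile, usually to within 0.7 kcal/mol; the barriers themselves move at least twice as far: 2.6 kcal/mol in the median against 0.4 kcal/mol; what is counted is what the change of medium does to a pair's gap, not the error of the continuum model.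

For this pair the gap's move is 0.6 kcal/mol: within the 0.7 kcal/mol that covers eight cases of ten; the pair's order holds: the trifluoromethyl member has the lower barrier in the gas phase and in the conductor-like model of acetonitrile.

How often such an estimate holds was counted on some computed cases of the class; for further cases it may hold less often.

B3LYP-D3(BJ)/def2-SVP puts the gas-phase barriers too low: on the same geometries ωB97M-V/def2-TZVP gives 21.4 kcal/mol for the trifluoromethyl member and 24.7 kcal/mol for the 3-chlorophenyl member.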